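`CC[N@@H+:1]([O-:3])[C:5](N)=O`

Two bonds carry this rearrangement: C5-O3 forms and N1-C5 breaks. Nothing else in the skeleton has to be touched, and it is worth checking that against the drawing. The reactant is `CC[N@@H+:1]([O-:3])[C:5](N)=O`. N1 carries an ethyl group, a hydrogen, the oxide oxygen O3 and the carbonyl carbon C5; it is drawn with a positive formal charge, and O3 with a negative one. C5 in turn holds an amino group and the carbonyl oxygen. The product is `CC[NH:1][O:3][C:5](N)=O`, where O3 stands between N1 and C5 and the formal charges are gone. The carbamoyl group has moved from nitrogen to the neighbouring oxygen. O3 stays bonded to N1 throughout, so the reacting atoms N1, O3 and C5 close a ring of three atoms at the transition state.

What has to be known to run this in the head? Where on the path does the transition state lie? How far has each of the two bonds come there? How high is the climb? And where do the atoms stand once the top has been passed?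

Two conventions are needed for any answer. On the bonds, by bond order is meant the Wiberg bond order in the IAO basis, by charge the IAO charge. On the energies, what follows is electronic energy at B3LYP-D3(BJ)/def2-SVP in the gas phase wherever nothing else is named, with each barrier counted from the minimum at the reactant end of the path.

The place of the saddle point comes up at once, and the calculation gives that the transition state comes at 18% of the stretch of the path in which the bonds change. The sceptic wants a judgement that rests on the bonds themselves: judged by how far the bond changes have come, the transition state is early.

What is there to look at in the three-membered ring at this place? The distance between C5 and O3, and the hold that N1 keeps on C5. According to the calculation, 18% into the stretch of the path in which the bonds change, the electronic energy at B3LYP-D3(BJ)/def2-SVP in the gas phase stands at 20.5 kcal/mol above the minimum at the reactant end of the path; C5-O3 is 1.70 Å long (bond order 0.47), N1-C5 is 1.54 Å long (0.68). Which of the two changes has come further here? The calculation gives that C5-O3 is further along than N1-C5 at the transition state.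

A single comparison at the top says nothing on the shape of the whole path. Does the carbamoyl group rest anywhere on its way? The calculation finds that along the path the bonds change in one stage. For each bond a midpoint can be named as well: C5-O3 reaches half of its change at 23% of the stretch of the path in which the bonds change, and N1-C5 reaches half of its change at 37% of that stretch.

Now the height. The calculation gives a 20.5 kcal/mol barrier in electronic energy above the minimum at the reactant end of the path at B3LYP-D3(BJ)/def2-SVP in the gas phase. One functional alone is thin ground for a number, and on the same geometries a second calculation gives an 18.8 kcal/mol barrier in electronic energy above the minimum at the reactant end of the path at ωB97M-V/def2-TZVP//B3LYP-D3(BJ)/def2-SVP in the gas phase.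

What remains is the product side. The thing to look at there is whether N1 and C5 still share anything, and what length the link from C5 to O3 has reached. In the calculation, 76% into the stretch of the path in which the bonds change, the electronic energy at B3LYP-D3(BJ)/def2-SVP in the gas phase stands at -4.4 kcal/mol above the minimum at the reactant end of the path; C5-O3 is 1.40 Å long (bond order 0.89), N1-C5 is 2.12 Å long (0.04).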